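`C[C:10](C#N)=[CH2:2].FC(F)(F)[C:9](=[O:3])[O:8][OH:6]>>C[C@@:10]1(C#N)[CH2:2][O:6]1.FC(F)(F)[C:9]([OH:3])=[O:8]`

`C[C:10](C#N)=[CH2:2].C[C:9](=[O:3])[O:8][OH:6]>>C[C@@:10]1(C#N)[CH2:2][O:6]1.C[C:9]([OH:3])=[O:8]`

The two reactions shown share their class: either one, taken from left to right as drawn, is an epoxidation of an alkene by a peracid (the Prilezhaev reaction).

One group separates the two reactions: C9 bears a trifluoromethyl group in the trifluoromethyl member and a methyl group in the methyl member. The left-hand side of each holds two molecules. One is an alkene, with C2 as its methylene end, double-bonded to C10, which bears a methyl group and a cyano group. The other is the peracid, in which C9 is double-bonded to O3 and single-bonded to O8, while O8 is joined to O6 and O6 to H6. The right-hand side also holds two molecules: an epoxide and a carboxylic acid. The epoxide is a three-membered ring. Three bonds stand on the right-hand side that the left-hand side does not have: C2-O6, C10-O6 and H6-O3. Two bonds are gone: O6-H6 and O6-O8. C2-C10 drops to a single bond, as does C9-O3, and O8-C9 rises to a double bond. On both sides the changed group is bonded to C9, the atom at one end of C9-O3 and of O8-C9, and the epoxide holds no part of it.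

Neither the kind of energy nor the medium changes: each number is an electronic reaction energy in the gas phase; reaction energies are ranked with their signs, the more negative being the lower, and not ranked at 1.0 kcal/mol or less apart; structures are not part of the comparison: reactants and products are those optimised at B3LYP-D3(BJ)/def2-SVP for both levels; both reaction energies are defined alike: the difference between the separate, relaxed molecules of the two sides, with the left-hand side subtracted.

For the reaction energy at B3LYP-D3(BJ)/def2-SVP the calculation returns -47.2 kcal/mol for the trifluoromethyl member and -43.7 kcal/mol for the methyl member; the two differ by 3.5 kcal/mol, with the trifluoromethyl member the lower.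

Taken at B3LYP-D3(BJ)/def2-TZVP, the reaction energy is -44.5 kcal/mol in the trifluoromethyl member's case and -41.1 kcal/mol in the methyl member's; the two differ by 3.4 kcal/mol, with the trifluoromethyl member the lower.

The difference, the methyl member's reaction energy less the trifluoromethyl member's, is itself a reaction energy: that of a formal exchange, the methyl member's reaction run forwards and the trifluoromethyl member's run backwards.

The shifts from B3LYP-D3(BJ)/def2-SVP to B3LYP-D3(BJ)/def2-TZVP are +2.7 kcal/mol (the trifluoromethyl member) and +2.6 kcal/mol (the methyl member); with its sign, the difference is +3.5 kcal/mol before and +3.4 kcal/mol after the change, 0.1 kcal/mol apart.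

For 756 counted pairs from 492 reactions of the class, the median sizes are 2.8 kcal/mol for the shift of a reaction energy and 0.2 kcal/mol for the change of a difference; in eight pairs out of ten the change stays at 0.5 kcal/mol or less; ranking is possible at B3LYP-D3(BJ)/def2-SVP for 418 pairs: at B3LYP-D3(BJ)/def2-TZVP the ranking comes out the same in 401, opposite in none, too close to call in 17; this pair was itself counted for the class.

If a further pair from the class is to be judged, carry the difference at B3LYP-D3(BJ)/def2-SVP over unchanged; eight times out of ten the difference at B3LYP-D3(BJ)/def2-TZVP lies within 0.5 kcal/mol of that; the lower member stays the lower in 401 of 418 pairs that can be ranked; for a single reaction energy the median shift is 2.8 kcal/mol: at least twice a difference's 0.2 kcal/mol; what is measured is the change of level, not the error of either level.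

Carried over unchanged, this pair's difference would be off by 0.1 kcal/mol, within the 0.5 kcal/mol allowed; the trifluoromethyl member stays the lower member, at B3LYP-D3(BJ)/def2-SVP and at B3LYP-D3(BJ)/def2-TZVP.

How often such an estimate holds was counted on some computed cases of the class; for further cases it may hold less often.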